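Look at what sits on the reacting atoms in this reaction: `N[C:9](=O)[C:5](=O)[NH:1]O>>N[CH:9]=O.O=[C:5]=[N:1]O`. C9 carries an amino group and a carbonyl oxygen, C5 right next to it carries a carbonyl oxygen, and N1 carries a hydroxy group and H1. The steps classed with this one are steps that start from one molecule, taken from two public data sets and computed anew; they share one pattern of bonds with it: a carbon-hydrogen bond forms, a carbon-carbon bond breaks, a hydrogen-nitrogen bond breaks and a carbon-nitrogen single bond becomes a double bond. In the steps of one class the same bonds change and the same ones share an atom; the members have at most 9 non-hydrogen atoms.

What is the starting molecule, then? You have a chain with two carbonyl carbons, C5 and C9, bonded directly to each other. One end is a plain amide, and the other is an amide whose nitrogen, N1, bears the hydroxy group. Which bonds change between these named atoms? C5-C9 breaks, so the one molecule comes apart into two. N1-H1 breaks as well. C9-H1 forms, and N1-C5 rises to a double bond. Which atoms make up the ring at the saddle point? H1, N1, C5 and C9 form a ring of four atoms there. And what do you have at the product end? You have two molecules: formamide, whose carbon C9 now bears the former H1, and an isocyanate, whose carbon C5 has double bonds to its oxygen and to N1, with the hydroxy group on N1.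

B3LYP-D3(BJ)/def2-SVP, gas phase, for energies, geometries and harmonic frequencies alike; in this class one molecule passes through the saddle point, and both barriers count from the minimum at the reactant end of the path. Vibrations keep half a quantum each even at absolute zero: the zero-point energy; its change on the way to the saddle point goes into the barrier. This step's barrier is 86.9 kcal/mol in electronic energy and 81.0 kcal/mol with zero-point energy: a correction of -5.9 kcal/mol. Four in five of 163 counted steps of the class show a correction from -6.6 kcal/mol to -3.5 kcal/mol, median -5.1 kcal/mol; this step's correction lies inside that range. For a further step of the class: its electronic barrier less 5.1 kcal/mol, margin 1.6 kcal/mol: enough in at least four of five counted steps. Here: 86.9 kcal/mol less 5.1 kcal/mol leaves 81.8 kcal/mol, against 81.0 kcal/mol computed: 0.8 kcal/mol apart, inside the margin.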